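What happens to the bonds in the step `CCCCNC(=O)c1cc(c2cccnc2[c:7]1[O-:8])[N+](=O)[O-].C([CH2:6][Br:1])=C>>CCCCNC(=O)c1cc(c2cccnc2[c:7]1[O:8][CH2:6]C=C)[N+]([O-])=O.[Br-:1]`, and how high is its barrier?

O8-C6 forms and C6-Br1 breaks. The change drawn is an SN2 attack on an alkyl halide by an aryloxide. O8 is the negatively charged oxygen of the substrate and is bonded to the ring carbon C7. C7 has two ring neighbours: one carries the butylamide group, and the other is a ring-fusion carbon next to the ring nitrogen. A nitro group sits on the same ring as C7. C6 is the methylene carbon of the allyl bromide; it bears Br1 and is joined to the carbon-carbon double bond. On the product side, O8 links C7 to the allyl group, and Br1 stands alone as bromide, with the negative charge on bromine.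

The open questions are these. How long are the two reacting bonds at the transition state? How far has each changed there, and what is the state of C7-O8? Which partner gives up electrons?

Take the distances in turn. The allyl bromide has C6-Br1 of length 1.98 Å at the reactant end of the path. The two reacting bonds come out at 1.89 Å for O8-C6 and 2.65 Å for C6-Br1 at the transition state. The product has O8-C6 at 1.45 Å at the product end of the path.

Bond orders come next. Here, Wiberg bond orders and charges were computed with GFN2-xTB. The calculation yields an O8-C6 bond order of 0.42 at the transition state, a C6-Br1 bond order of 0.33 and a C7-O8 bond order of 1.34.

And the electrons? The substrate has given up charge at the transition state, and the allyl bromide has taken up charge at the transition state.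

That leaves the energy: how high is the barrier, and where does the step finish? The energies and geometries stem from OrbMol v2 (a neural network potential). In what comes now, the measure is gas-phase free energy (298 K and 1 atm, low modes treated after Grimme), from the separate molecules, save where noted. The calculation arrives at a barrier of 25.5 kcal/mol. Next comes a reaction energy that comes to 21.3 kcal/mol between the separate, relaxed molecules of both sides. The path began from one initial conformer. The potential approximates ωB97M-V with def2-TZVPD.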